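The reaction as drawn is `CC(C)[C:9](=[CH2:7])[CH2:6][S:4][C:1]#[N:8]>>CC(C)[C:9]([CH2:7][N:8]=[C:1]=[S:4])=[CH2:6]`. In the reactant `[CH2:7]=[C:9]([CH2:6][S:4][C:1]#[N:8])C(C)C`, C9 carries an isopropyl group and is joined by a double bond to the terminal methylene C7. C9 is also bonded to a second methylene, C6, which bears S4. S4 in turn is bonded to C1, the carbon of a cyano group, and C1 is joined to N8 by a triple bond. C6 and C7 each carry two hydrogens. The step drawn here, read from left to right, is a [3,3]-sigmatropic rearrangement of an allylic cyanate or thiocyanate to an isocyanate or isothiocyanate. N8-C7 forms, and S4-C6 breaks. In the same step, C9-C7 drops to a single bond, C1-N8 drops to a double bond, C6-C9 gains double-bond character, and C1-S4 gains double-bond character. The reacting atoms C7, C9, C6, S4, C1 and N8 form a ring of six atoms at the transition state. In the product `[CH2:6]=[C:9]([CH2:7][N:8]=[C:1]=[S:4])C(C)C`, the isothiocyanate group is bonded through N8 to C7, and C6 is the terminal methylene of the double bond.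

The forecaster reasoned that S4-C6 was long and weak and would break readily. The forecaster reasoned that N8 would be a modest nucleophile. Since the forming bond N8-C7 would be shorter and stronger, cleavage of S4-C6 should run ahead of formation of N8-C7. The weak bond should also keep the barrier moderate. The step should be exothermic, and a transition state led by sulfur should then stand early on the way. A single saddle with no intermediate was expected, so the path should run in one stage.

In what comes next, unless something else is named, barriers are counted from the minimum at the reactant end of the path and given in electronic energy, in the gas phase, at B3LYP-D3(BJ)/def2-SVP. Bond orders are Wiberg bond orders in the IAO basis and charges are IAO charges. Where does the transition state lie? The transition state lies at 48% of the stretch of the path in which the bonds change. For N8-C7 and S4-C6, 48% of the way along the stretch of the path in which the bonds change, the electronic energy at B3LYP-D3(BJ)/def2-SVP in the gas phase lies 17.5 kcal/mol above the minimum at the reactant end of the path; N8-C7 measures 2.16 Å (bond order 0.30), S4-C6 measures 2.59 Å (0.33). The blind forecast that the transition state would be early does not hold: the two forming and breaking bonds have made 48% of their change in bond order at the transition state, on average: by that measure (under 40% early, over 60% late) it is central; where it lies on the way, in per cent of the stretch, is another measure.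

For the height of this saddle point, the calculation gives a barrier that comes to 26.0 kcal/mol above the minimum at the reactant end of the path, in electronic energy at ωB97M-V/def2-TZVP//B3LYP-D3(BJ)/def2-SVP in the gas phase. Beside it stands a barrier that comes to 17.5 kcal/mol above the minimum at the reactant end of the path, in electronic energy at B3LYP-D3(BJ)/def2-SVP in the gas phase. The blind forecast of 27.0 kcal/mol for the barrier in electronic energy above the minimum at the reactant end of the path at B3LYP-D3(BJ)/def2-SVP in the gas phase turned out 9.5 kcal/mol too high.

Do S4-C6 and N8-C7 change together or one after the other? The blind forecast that S4-C6 would change before N8-C7 along the path holds: along the path S4-C6 changes before N8-C7. S4-C6 has made half of its change by 36% of the stretch of the path in which the bonds change, and N8-C7 has made half of its change by 60% of that stretch. At the transition state, N8-C7 is less advanced than S4-C6. Now the course of the path as a whole: the blind forecast that the path would run in one stage holds: the path runs in one stage.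

Return to N8-C7 and S4-C6: 98% of the way along the stretch of the path in which the bonds change, the electronic energy at B3LYP-D3(BJ)/def2-SVP in the gas phase lies 1.5 kcal/mol below the minimum at the reactant end of the path; N8-C7 measures 1.50 Å (bond order 0.90), S4-C6 measures 3.11 Å (0.02). The point at 98% of that stretch is not the path's end: its energy stands 9.9 kcal/mol above the minimum at the product end of the path. Overall, the step has a reaction energy that comes to -11.4 kcal/mol between the minima at the two ends of the path, in electronic energy at B3LYP-D3(BJ)/def2-SVP in the gas phase. B3LYP-D3(BJ)/def2-SVP puts this step's reaction energy too low: on the same geometries ωB97M-V/def2-TZVP gives -4.0 kcal/mol.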